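`[Cl:9][C:3][Cl:4].CC(C)[C:8]#[CH:5]`

Two chlorine atoms are all that C3 bears. One hydrogen sits on C5, and an isopropyl group sits on C8, the carbon next to it. The drawn reaction carries these labels: `[Cl:9][C:3][Cl:4].CC(C)[C:8]#[CH:5]>>CC(C)[C:8]1=[CH:5][C@:3]1([Cl:9])[Cl:4]`. As drawn, from left to right, this step is an addition of a singlet carbene to an alkyne (a cyclopropene forms).

What are the two molecules? The carbene `[Cl:9][C:3][Cl:4]` is dichlorocarbene: its carbon, C3, is bonded to Cl9 and Cl4 and to no third atom, and it carries no hydrogen. The alkyne `[CH:5]#[C:8]C(C)C` is a terminal one, with C5 at the end of the chain. C5 and C8 share the triple bond, and the central carbon of the isopropyl group, with its two methyl groups, is bonded to C8.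

Are the two alkyne carbons alike? They are unlike as drawn: C5 bears a hydrogen and C8 a branched carbon group, so C3 meets two carbons with different substituents.

Which bonds change? Two bonds form, C3-C5 and C3-C8, and C3 is an end of each. C5-C8 drops from a triple to a double bond. No bond breaks as drawn.

What is new in the product? In `CC(C)[C:8]1=[CH:5][C:3]1([Cl:9])[Cl:4]`, C3, C5 and C8 make a three-membered ring, with the double bond between C5 and C8. C3 is now bonded to four atoms and bears both chlorines; C5 bears its hydrogen and C8 the isopropyl group.

The geometries come from B3LYP-D3(BJ)/def2-SVP; the barriers, electronic energies in the gas phase, count from the complex of the two partners. Counted from the separated molecules this step's barrier at M06-2X/def2-TZVP is 1.4 kcal/mol: the two first bind to a complex 3.6 kcal/mol below them, and it is from that complex that the climb to the saddle point starts; so the barriers here count from it.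

+0.9 kcal/mol: by so much this step's barrier moves from M06-2X/def2-TZVP, 5.0 kcal/mol, to ωB97M-V/def2-TZVP, 5.9 kcal/mol. That move has a median of +0.9 kcal/mol in its class (111 steps computed alike) and runs from +0.4 kcal/mol to +1.6 kcal/mol in eight of ten: this step lies inside that span. In eight of ten or more of these steps the class's median, added to the barrier at M06-2X/def2-TZVP, gave the barrier at ωB97M-V/def2-TZVP to within 0.7 kcal/mol: on a next step of the class computed alike allow for that much. For this step the sum is 5.9 kcal/mol and the barrier at ωB97M-V/def2-TZVP 5.9 kcal/mol: 0.0 kcal/mol apart, within the allowance; without the median added the miss is 0.9 kcal/mol; this step is itself among the 111 steps counted.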